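`COC(=O)[N-:1][N+:3](C)=[CH2:6].C[CH:5]=[CH2:8]>>COC(=O)[N:1]1[N:3](C)[CH2:6][C@@H:5](C)[CH2:8]1`

`COC(=O)[N-:1][N+:3](C)=[CH2:6].O=C[CH:5]=[CH2:8]>>COC(=O)[N:1]1[N:3](C)[CH2:6][C@H:5](C=O)[CH2:8]1`

The pair shown is made of two reactions of a single class: each time, from left to right as drawn, a 1,3-dipolar cycloaddition of an azomethine imine to an alkene.

The single change between the two structures is the group on C5: a methyl group in the methyl member, a formyl group in the formyl member. The left-hand side of each reaction holds two separate molecules. One is the same azomethine imine in both: N1 bears a methoxycarbonyl group and a formal negative charge, while N3 bears a methyl group and a formal positive charge and is doubly bonded to the methylene carbon C6. The other is an alkene with its double bond between C5 and C8, where C8 is a terminal methylene carbon and C5 carries the varied group. The right-hand side of each reaction is one neutral molecule, a five-membered ring of N1, N3, C6, C5 and C8. This ring has two bonds that the left-hand side lacks, C6-C5 and N1-C8. C6-N3 and C5-C8 each drop to a single bond, and the two formal charges are gone. The varied group sits directly on C5, an atom whose bonds change, on both sides: on the left on an alkene carbon, on the right on the ring carbon between C6 and C8.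

Right-hand side less left-hand side, taken between the separate, relaxed molecules of the two sides: that is either member's reaction energy; a difference of 1.0 kcal/mol or less is too close to call; above that, the lower reaction energy is the more negative or less positive one; reactants and products keep the structures optimised at B3LYP-D3(BJ)/def2-SVP, where their harmonic frequencies are computed as well; only the kind of energy changes; level and medium stay B3LYP-D3(BJ)/def2-SVP and the gas phase; each free energy is that of ideal gases at 1 atm and 298.15 K; a product that is one molecule has less free motion than the two reactants had, and only the free energy counts that loss of entropy.

In electronic energy the reaction energy of the methyl member is -49.7 kcal/mol and that of the formyl member -47.2 kcal/mol: a difference of 2.5 kcal/mol, and the methyl member lies lower.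

For the reaction energy in free energy the calculation returns -31.3 kcal/mol for the methyl member and -30.2 kcal/mol for the formyl member: the methyl member is lower in reaction energy by 1.1 kcal/mol.

The difference, the formyl member's reaction energy less the methyl member's, is itself a reaction energy: that of a formal exchange, the formyl member's reaction run forwards and the methyl member's run backwards.

As the kind of energy changes, the methyl member's reaction energy shifts by +18.4 kcal/mol, the formyl member's by +17.0 kcal/mol; the difference was +2.5 kcal/mol and becomes +1.1 kcal/mol: a change of 1.4 kcal/mol.

For 288 counted pairs from 303 reactions of the class, a pair's difference changes by a median of 0.5 kcal/mol, against 18.9 kcal/mol for a reaction energy alone, both as sizes; in eight pairs out of ten the change is 0.9 kcal/mol or less; a lower member is named in electronic energy in 200 pairs; in free energy that member stays lower in 175, gives way in none, and the call is too close in 25; this pair was itself counted for the class.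

For one more pair from the class, carry the difference in electronic energy over unchanged; eight times out of ten the difference in free energy lies within 0.9 kcal/mol of that; of the 200 ranked pairs the ranking survives in 175; one reaction energy alone shifts by 18.9 kcal/mol in the median, at least double the 0.5 kcal/mol of a difference; the accuracy of the harmonic treatment is not what these counts test.

This pair's own difference changes by 1.4 kcal/mol between the two settings, outside the rule's 0.9 kcal/mol; in electronic energy as in free energy, the lower reaction energy belongs to the methyl member.

How often such an estimate holds was counted on some computed cases of the class; for further cases it may hold less often.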